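Which bonds have to be made and which broken in this step, `C[CH:7]=[CH2:9].C=[C:5](C)[CH:3](N)[OH:2]>>N[CH:3]=[O:2].C=[C:5](C)[CH:7](C)[CH3:9]`? By its class are meant the steps of two public data sets, computed anew, that share its pattern of bonds formed, broken and changed in order between the same elements.

Two bonds form, H2-C9 and C5-C7. Two bonds break, O2-H2 and C3-C5. C3-O2 rises to a double bond, and C7-C9 drops to a single bond.

What is the molecule that holds C7 and C9? It is propene. Its two alkene carbons are these two atoms: C7 bears a methyl group and one hydrogen, and C9 is the methylene end, with two hydrogens.

What is the molecule that holds the other reacting atoms? It is an open-chain amino alcohol. C3 bears the amino group, one hydrogen, the hydroxyl oxygen O2 and C5. H2 is the hydrogen of that hydroxyl group. C5 is an alkene carbon: it has a double bond to a methylene end and single bonds to a methyl group and to C3. That double bond stands as drawn on both sides of the reaction.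

Which atoms of the two molecules are joined? H2 of the hydroxyl group goes to the methylene end C9 of propene, and C5 goes to C7, the carbon with the methyl group. At the saddle point the reacting atoms O2, H2, C9, C7, C5 and C3 form a ring of six atoms.

What is new in the products? C3 and O2 are now the carbonyl unit of formamide, with the amino group and the hydrogen on C3. In the hydrocarbon, C7 bears the alkenyl carbon C5, and C9 with H2 is a new methyl group.

The geometries come from B3LYP-D3(BJ)/def2-SVP; the barriers, electronic energies in the gas phase, count from the separated molecules. 65.3 kcal/mol at M06-2X/def2-TZVP, 64.2 kcal/mol at ωB97M-V/def2-TZVP: this step's barrier moves by -1.1 kcal/mol between the two. Over 68 steps of the class, computed alike, that change has a median of -0.3 kcal/mol; its middle eight tenths run from -1.1 kcal/mol to +1.4 kcal/mol: this step lies at the lower edge of that span. A small median move, -0.3 kcal/mol: what counts on a next step of this class computed alike is the allowance, 1.7 kcal/mol around the barrier at M06-2X/def2-TZVP with the median added: it held in eight of ten or more of these steps. This step's own sum, 65.0 kcal/mol, misses its barrier at ωB97M-V/def2-TZVP by 0.8 kcal/mol: within the allowance; without the median added the miss is 1.1 kcal/mol; this step is one of the 68 steps counted.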